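`Clc1ccc([C:6]#[N+:9][S-:4])cc1.CO[C:5]#[CH:7]>>CO[c:5]1[c:6](-c2ccc(Cl)cc2)[n:9][s:4][cH:7]1`

`Clc1ccc([C:6]#[N+:9][S-:4])cc1.C[C:5]#[CH:7]>>C[c:5]1[c:6](-c2ccc(Cl)cc2)[n:9][s:4][cH:7]1`

One class holds both reactions shown: taken from left to right as drawn, either one is a 1,3-dipolar cycloaddition of a nitrile sulfide to an alkyne.

Both reactions have the same nitrile sulfide on the left-hand side: a chain of C6, N9 and S4, with a chlorophenyl group on C6 and formal charges on N9 and S4. Its partner on that side is an alkyne whose triple bond joins C5 to C7, and C7 bears hydrogen. The right-hand side of each reaction is one neutral molecule built on a five-membered ring. The bonds that this side has and the left-hand side lacks are the same in both reactions: C6-C5 and S4-C7. The triple bonds C6-N9 and C5-C7 of the left-hand side are gone, and each of these atom pairs stands on the right-hand side as a ring bond, drawn double. The one group that is changed stands on C5: the methoxy member has a methoxy group there, bonded through its oxygen, and the methyl member has a methyl group. C5 is itself an atom whose bonds change. The group is bonded directly to it on both sides, on the alkyne on the left and on the ring on the right, where C5 lies between C6 and C7.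

One definition serves both members: right-hand side less left-hand side, taken between the separate, relaxed molecules of the two sides; reaction energies are ranked with their signs, the more negative being the lower, and not ranked at 1.0 kcal/mol or less apart; what is compared throughout is the electronic reaction energy in the gas phase; structures are not part of the comparison: reactants and products are those optimised at B3LYP-D3(BJ)/def2-SVP for both levels.

At B3LYP-D3(BJ)/def2-SVP, -86.7 kcal/mol is computed as the reaction energy of the methoxy member, -77.2 kcal/mol as that of the methyl member, so that the methoxy member lies 9.5 kcal/mol lower.

At B3LYP-D3(BJ)/def2-TZVP the reaction energy of the methoxy member is -83.5 kcal/mol and that of the methyl member -74.8 kcal/mol, so that the methoxy member lies 8.7 kcal/mol lower.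

The methyl member's reaction energy less the methoxy member's equals the energy of an exchange on paper, in which the methyl member's reaction runs forwards and the methoxy member's backwards.

Between B3LYP-D3(BJ)/def2-SVP and B3LYP-D3(BJ)/def2-TZVP the shifts in reaction energy are +3.2 kcal/mol for the methoxy member, +2.4 kcal/mol for the methyl member: the difference goes from +9.5 kcal/mol to +8.7 kcal/mol, a change of 0.8 kcal/mol.

For 434 counted pairs from 325 reactions of the class, 0.3 kcal/mol is the median size of a difference's change, 2.8 kcal/mol that of a reaction energy's shift; in eight pairs out of ten the change is 0.8 kcal/mol or less; a lower member can be named at B3LYP-D3(BJ)/def2-SVP in 229 pairs: at B3LYP-D3(BJ)/def2-TZVP the same member is lower in 213, the other in none, and the call is too close in 16; this pair is one of the pairs counted for the class.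

If a pair is a new one of this class, estimate the difference at B3LYP-D3(BJ)/def2-TZVP by the one at B3LYP-D3(BJ)/def2-SVP; eight times out of ten the two lie within 0.8 kcal/mol; the ranking is kept in 213 of 229 ranked pairs; for a single reaction energy the median shift is 2.8 kcal/mol: at least twice a difference's 0.3 kcal/mol; the accuracy of either level is not what these counts test.

The rule, applied to this pair, misses by 0.8 kcal/mol, within the 0.8 kcal/mol allowed; at B3LYP-D3(BJ)/def2-SVP as at B3LYP-D3(BJ)/def2-TZVP, the lower reaction energy belongs to the methoxy member.

How often such an estimate holds was counted on some computed cases of the class; for further cases it may hold less often.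

On the same geometries the more reliable ωB97M-V/def2-TZVP gives reaction energies of -93.2 kcal/mol for the methoxy member and -84.4 kcal/mol for the methyl member.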